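I start at the reactant end of the path, with `C[Si](C)(C)/[CH:6]=[CH:5]/[CH2:3][S:7][C:8]#[N:2]`, where no bond has started to change. The whole step as drawn is `C[Si](C)(C)/[CH:6]=[CH:5]/[CH2:3][S:7][C:8]#[N:2]>>C[Si](C)(C)[C@@H:6]([CH:5]=[CH2:3])[N:2]=[C:8]=[S:7]`. The step drawn here, read from left to right, is a [3,3]-sigmatropic rearrangement of an allylic cyanate or thiocyanate to an isocyanate or isothiocyanate.

Reading the starting material along its chain, I begin at the silicon. A trimethylsilyl group sits on C6, an alkene carbon that also carries one hydrogen. C6 is double-bonded to C5, and the double bond is drawn trans, with the silyl group and C3 on opposite sides. C5 carries one hydrogen and is joined to C3, a methylene carbon. C3 carries S7, the sulfur of the thiocyanate. S7 is singly bonded to C8, and C8 is triple-bonded to N2, the terminal nitrogen. So this is an allyl chain with the silyl group at one end and the thiocyanate at the other. The drawing has no ring and no formal charge.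

Now the changes. N2-C6 forms: the terminal nitrogen becomes attached to the carbon that bears silicon. S7-C3 breaks: the sulfur comes off the methylene carbon. Those are the two bonds made and lost, and four others change order. C5-C6 drops to a single bond and C3-C5 rises to a double bond, so the alkene has moved one position along the chain. C8-S7 rises to a double bond and N2-C8 drops to a double bond, so the thiocyanate has become an isothiocyanate, now attached through nitrogen. At the saddle point the reacting atoms form a ring of six atoms: C6, C5, C3, S7, C8 and N2.

In the product, C3 is a terminal methylene carbon and C5 still carries its one hydrogen; the two make up a vinyl group on C6. S7 is the terminal atom of the isothiocyanate, and C8 carries only N2 and S7. The trimethylsilyl group stays on C6 from start to finish. C6 ends up with four different groups: hydrogen, trimethylsilyl, vinyl and the isothiocyanate nitrogen. That makes C6 a stereocentre, drawn as one of its two mirror forms.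

Energies are electronic, at B3LYP-D3(BJ)/def2-SVP in the gas phase, counted from the minimum at the reactant end of the path; how far a bond has come means the share made of its change in Wiberg bond order between the path's two ends. 16.2 kcal/mol up to the saddle point, -11.4 kcal/mol from end to end of the path. The saddle point has N2-C6 at 2.16 Å (bond order 0.30) and S7-C3 at 2.67 Å (bond order 0.28). At the saddle point the two forming and breaking bonds have come 50% of their way on the mean; its class, 162 steps computed alike, has a median of 38%, with eight of ten from 34% to 41%: this step lies over the upper end of that span. Halved at the median of their reaction energies, -29.8 kcal/mol, these steps show a median of 36% at the saddle points of the more downhill half and of 40% in the other half: in this class the bonds have come less far at the saddle points of the more downhill steps; this step is of the less downhill half. Over 87 classes computed alike the classes' saddle points lie at a median of 27% in the most downhill third of the classes, by their median reaction energies (-107.9 kcal/mol to -31.5 kcal/mol), of 39% in the middle third and of 51% in the third at the uphill end (-9.5 kcal/mol to +39.7 kcal/mol); this step's class, at -29.8 kcal/mol, stands in the middle third; for related steps textbooks know this direction, the more downhill the earlier the saddle point, as the Hammond postulate. B3LYP-D3(BJ)/def2-SVP puts this step's barrier too low: on the same geometries ωB97M-V/def2-TZVP gives 25.4 kcal/mol. For steps of this kind ωB97M-V/def2-TZVP puts the reaction energy about 6 kcal/mol higher than B3LYP-D3(BJ)/def2-SVP does, which would make it about -5 kcal/mol for this step. At ωB97M-V/def2-TZVP the median reaction energy for this step's class would be about -24 kcal/mol in place of -29.8 kcal/mol.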